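`COC[C:9]1=[CH:5][CH2:1][S:7][CH:6]=[CH:4]1`

You have a methoxymethyl group on C9, a ring carbon bonded to C5 and C4, and a methylene carbon, C1, bonded to S7 in a six-membered ring: `COC[C:9]1=[CH:5][CH2:1][S:7][CH:6]=[CH:4]1>>COC/[C:9]([CH:5]=[CH2:1])=[CH:4]/[CH:6]=[S:7]`. The step drawn here, read from left to right, is a six-electron ring opening of a 2H-thiopyran, in which the bond from sulfur to the saturated ring carbon breaks, to an open-chain thiocarbonyl compound with a cis middle double bond. What sits at the other reacting atoms? C5, C4 and C6 each carry one hydrogen, and S7 bears nothing beyond its bonds to C1 and C6. Which bonds change in the drawing? S7-C1 breaks. C5-C9 drops to a single bond, and C4-C6 drops to a single bond. C1-C5 rises to a double bond, C9-C4 rises to a double bond, and S7-C6 rises to a double bond. What is new in the product? C1 is now the methylene end of a vinyl group on C9, and S7 is a terminal thiocarbonyl sulfur on C6. Barriers from the reactant at its lowest located minimum, in electronic energy, in the gas phase, on geometries optimised at B3LYP-D3(BJ)/def2-SVP. The barrier of this step: 24.2 kcal/mol at B3LYP-D3(BJ)/def2-SVP; 24.9 kcal/mol at B3LYP-D3(BJ)/def2-TZVP; the move, +0.7 kcal/mol. In its class 290 steps are computed alike, median move +0.3 kcal/mol; eight of ten of those steps lie between +0.1 kcal/mol and +0.7 kcal/mol: this step lies at the upper edge of that span. A small median move, +0.3 kcal/mol: the allowance is what to mind; take what B3LYP-D3(BJ)/def2-SVP gives for the barrier of a next step computed alike, add the class's median, and the result estimates the B3LYP-D3(BJ)/def2-TZVP barrier within an allowance of 0.4 kcal/mol: eight of ten or more of the counted steps lay inside. With nothing added this step's barriers at B3LYP-D3(BJ)/def2-SVP and at B3LYP-D3(BJ)/def2-TZVP lie 0.7 kcal/mol apart; the sum with the median, 24.5 kcal/mol, is 0.4 kcal/mol off, within the allowance. This step is one of the 290 steps counted. This step's barrier is better taken from ωB97M-V/def2-TZVP, which on the same geometries gives 32.2 kcal/mol.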